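Across `COc1ccc(/[CH:2]=[CH:7]/[CH2:6][Si:1](F)(F)F)cc1>>COc1ccc([C@@H:2]([CH:7]=[CH2:6])[Si:1](F)(F)F)cc1`, Si1-C2 forms and Si1-C6 breaks. The silicon atom, which carries three fluorines on both sides of the arrow, leaves the methylene end C6 and arrives at C2, the carbon that bears the ring with the methoxy group. C6-C7 rises to a double bond and C7-C2 drops to a single bond, so the chain keeps its three carbons and the double bond changes place. In the product as drawn, C2 carries four different groups: a hydrogen, the ring, the silicon atom and C7.

As drawn, from left to right, this step is a 1,3-silyl shift of an allylsilane.

Two matters stand open at this point. How high does the saddle point between these two minima lie? And how much of that height depends on what is being quoted: the kind of energy, or the level of theory applied to one fixed set of geometries?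

A number for the climb needs a convention, and this discussion keeps one. Energies are given in electronic energy at ωB97M-V/def2-TZVP//B3LYP-D3(BJ)/def2-SVP in the gas phase, unless something else is named, and a barrier is counted from the reactant at its lowest located minimum. For this passage of silicon from C6 to C2, the calculation arrives at a barrier of 47.9 kcal/mol in electronic energy above the reactant at its lowest located minimum at ωB97M-V/def2-TZVP//B3LYP-D3(BJ)/def2-SVP in the gas phase. This bare electronic figure is the starting point for the series of energies that comes next.

With the zero-point term included, the same saddle point carries a barrier of 47.0 kcal/mol in electronic energy with zero-point energy above the reactant at its lowest located minimum at ωB97M-V/def2-TZVP//B3LYP-D3(BJ)/def2-SVP in the gas phase. Going from electronic energy to electronic energy with zero-point energy at B3LYP-D3(BJ)/def2-SVP in the gas phase moves the barrier, counted from the reactant at its lowest located minimum, by 0.9 kcal/mol, which counts as about the same. In enthalpy, the step has a barrier of 46.4 kcal/mol in enthalpy above the reactant at its lowest located minimum at ωB97M-V/def2-TZVP//B3LYP-D3(BJ)/def2-SVP in the gas phase. The harmonic treatment of free energy yields a barrier of 49.2 kcal/mol in free energy (harmonic, 1 atm) above the reactant at its lowest located minimum at ωB97M-V/def2-TZVP//B3LYP-D3(BJ)/def2-SVP in the gas phase. Going from electronic energy to free energy (harmonic, 1 atm) at B3LYP-D3(BJ)/def2-SVP in the gas phase raises the barrier, counted from the reactant at its lowest located minimum, by 1.3 kcal/mol. The treatment of the low modes is the next choice, and it brings a barrier of 48.2 kcal/mol in free energy (low modes after Grimme, 1 atm) above the reactant at its lowest located minimum at ωB97M-V/def2-TZVP//B3LYP-D3(BJ)/def2-SVP in the gas phase.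

The final choice in this series is the standard state. For a dissolved species, the standard state of a free energy is the reference concentration at which that free energy is defined, a molar concentration in place of a pressure. With the harmonic treatment, that choice gives a barrier of 49.2 kcal/mol in free energy (harmonic, 1 M) above the reactant at its lowest located minimum at ωB97M-V/def2-TZVP//B3LYP-D3(BJ)/def2-SVP in the gas phase. With the low modes after Grimme, it gives a barrier of 48.2 kcal/mol in free energy (low modes after Grimme, 1 M) above the reactant at its lowest located minimum at ωB97M-V/def2-TZVP//B3LYP-D3(BJ)/def2-SVP in the gas phase.

The second open matter returns us to the electronic energy, evaluated with several functionals on one set of structures. On the geometries optimised at B3LYP-D3(BJ)/def2-SVP, the saddle point's and those of the minima on both sides, the barrier in electronic energy above the reactant at its lowest located minimum in the gas phase comes to 47.7 kcal/mol at B3LYP-D3(BJ)/def2-SVP, 50.7 kcal/mol at B3LYP/6-31G(d), 46.8 kcal/mol at M06-2X/6-311+G(d,p), 45.9 kcal/mol at PBE0-D3(BJ)/def2-TZVP and 47.9 kcal/mol at ωB97M-V/def2-TZVP. Taking the geometry's own level as the reference, going from B3LYP-D3(BJ)/def2-SVP to B3LYP/6-31G(d)//B3LYP-D3(BJ)/def2-SVP, in electronic energy in the gas phase, raises the barrier, counted from the reactant at its lowest located minimum, by 3.0 kcal/mol. With that reference kept, going from B3LYP-D3(BJ)/def2-SVP to M06-2X/6-311+G(d,p)//B3LYP-D3(BJ)/def2-SVP, in electronic energy in the gas phase, moves the barrier, counted from the reactant at its lowest located minimum, by 0.9 kcal/mol, which counts as about the same. The third comparison is this: going from B3LYP-D3(BJ)/def2-SVP to PBE0-D3(BJ)/def2-TZVP//B3LYP-D3(BJ)/def2-SVP, in electronic energy in the gas phase, lowers the barrier, counted from the reactant at its lowest located minimum, by 1.8 kcal/mol.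

Where, then, does the step lead? The path shows a reaction energy in electronic energy between the minima at the two ends of the path at B3LYP-D3(BJ)/def2-SVP in the gas phase that comes to 6.1 kcal/mol. It also shows a reaction energy in electronic energy between the minima at the two ends of the path at ωB97M-V/def2-TZVP//B3LYP-D3(BJ)/def2-SVP in the gas phase that comes to 5.5 kcal/mol.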